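`CC(C)[c:3]1[n:5][n:2](C)[c:1](=O)[o:9]1`

Which of the bonds among C3, N5, N2, C1 and O9 have to be made and broken? Read the labels in the reaction as drawn: `CC(C)[c:3]1[n:5][n:2](C)[c:1](=O)[o:9]1>>CC(C)[C:3]#[N+:5][N-:2]C.O=[C:1]=[O:9]`. The step drawn here, read from left to right, is a loss of carbon dioxide from a 1,3,4-oxadiazol-2(3H)-one to a nitrile imine.

Start with the left side, a single molecule. You have a five-membered ring, and you can walk round it as C3, N5, N2, C1, O9 and back to C3. What sits on these atoms? C3 carries an isopropyl group, N2 carries a methyl group, and C1 carries a carbonyl oxygen outside the ring. N5 and O9 carry nothing beyond their two ring neighbours. You therefore have two nitrogens bonded to each other in the ring, and C1 stands between N2 and O9.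

Now the changes. How many ring bonds are cut? Two: C3-O9 breaks and N2-C1 breaks. That splits the ring into two pieces, one holding C3, N5 and N2, the other holding C1 and O9. No bond forms between atoms that were apart, so no new ring appears. What happens to the bonds that stay? Draw the ring with alternating bonds and C3-N5 is a double bond; it rises to a triple bond. C1-O9 is a single bond in the ring, and it rises to a double bond.

The right side has two molecules, both open. In the chain, C3 bears the isopropyl group and its triple bond to N5, N5 has a formal positive charge, and N2 bears the methyl group and a formal negative charge. In the other molecule, C1 stands between two doubly bonded oxygens, O9 and the former carbonyl oxygen.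

Geometries from B3LYP-D3(BJ)/def2-SVP; on them electronic energies in the gas phase, barriers from the reactant at its lowest located minimum. 53.7 kcal/mol at B3LYP-D3(BJ)/def2-SVP, 50.7 kcal/mol at B3LYP-D3(BJ)/def2-TZVP: this step's barrier moves by -3.0 kcal/mol between the two. Eight of ten of the 82 steps of its class computed alike show a move between -3.3 kcal/mol and -2.5 kcal/mol, with a median of -2.7 kcal/mol: this step lies inside that span. A next step of this class computed alike: its barrier at B3LYP-D3(BJ)/def2-SVP plus the class's median, give or take 0.6 kcal/mol, is what to expect at B3LYP-D3(BJ)/def2-TZVP: it held in eight of ten or more of these steps. For this step too the sum came within the allowance: 51.0 kcal/mol, 0.3 kcal/mol from its barrier at B3LYP-D3(BJ)/def2-TZVP; taken as it is, the barrier at B3LYP-D3(BJ)/def2-SVP misses that at B3LYP-D3(BJ)/def2-TZVP by 3.0 kcal/mol; this step is itself among the 82 steps counted.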